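Start with what you can read off the structures as drawn: `C/[N:7]=[N+:9](\C)[N-:8]C(=O)C(F)(F)F.C=CC[CH:2]=[CH2:3]>>C=CC[C@H:2]1[N:7](C)[N:9](C)[N:8](C(=O)C(F)(F)F)[CH2:3]1`. Take the nitrogen chain of the first partner. What sits on its three atoms? N7 carries a methyl group and a double bond to N9. N9 carries the second methyl group and a formal positive charge. N8 carries a formal negative charge and the trifluoroacetyl group, whose carbonyl carbon is bonded directly to N8. So the chain runs N7, N9, N8, with N9 in the middle and N7 and N8 at its ends.

Now the other partner. It is a chain of five carbons with a carbon-carbon double bond at each end, and one of those double bonds reacts: C2-C3. C3 is a terminal methylene, with two hydrogens and no substituent. C2 carries one hydrogen and the methylene group that leads on to the second vinyl group, which stays untouched in the product.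

What has to change on the way to the product? Go through it atom by atom. N7 ends up bonded to C2 and N8 to C3, so the two ends of the nitrogen chain are tied to the two carbons of the alkene. N7-C2 forms and N8-C3 forms. N7-N9 drops to a single bond, and C2-C3 drops to a single bond. The product holds a saturated ring of five atoms, three nitrogens and two carbons. Walk round it: C2, N7, N9, N8, C3, and back to C2. Both methyl groups stay on their nitrogens, the trifluoroacetyl group stays on N8, and the formal charges of N9 and N8 are gone.

How high is the barrier of this step?

Each number in a solvent rests on single points at the gas-phase geometries, in electronic energy at B3LYP-D3(BJ)/def2-SVP, and is set against the gas phase; the barrier is counted from the complex of the two partners; up to 0.5 kcal/mol counts as about the same. The step through the exo saddle point has a barrier of 12.4 kcal/mol in the gas phase. The conductor-like model raises the barrier by 2.9 kcal/mol in acetonitrile and raises it by 1.5 kcal/mol in toluene. SMD raises the barrier by 2.8 kcal/mol in acetonitrile and raises it by 0.8 kcal/mol in toluene. The two continuum models part most for toluene: SMD gives a barrier 0.7 kcal/mol lower than the conductor-like model. By charge is meant the IAO charge. The labelled atoms are N7, N9 and N8 of the nitrogen chain and C2 and C3 of the reacting double bond: at them N7-C2 forms, N8-C3 forms, N7-N9 drops to a single bond and C2-C3 drops to a single bond. The labelled atoms bear 0.30 e less charge, whatever its sign, at the transition state than at the reactant end of the path. Take 100 steps computed alike whose labelled atoms bear over 0.10 e less charge, signs aside, at the transition state: acetonitrile in the conductor-like model lowers the barrier in 31 of them, leaves it about the same in 35 and raises it in 34; this step is among the 34 with the higher barrier; in SMD acetonitrile raises this step's barrier.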